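`F[C:5]([CH:7]=[CH2:2])=[CH2:1].c1csc([CH:3]=[O:8])c1>>F[C:5]1=[CH:7][CH2:2][C@H:3](c2cccs2)[O:8][CH2:1]1`

`C[C:5]([CH:7]=[CH2:2])=[CH2:1].c1csc([CH:3]=[O:8])c1>>C[C:5]1=[CH:7][CH2:2][C@H:3](c2cccs2)[O:8][CH2:1]1`

Read from left to right, both reactions drawn here are of one class: each is a hetero-Diels-Alder reaction of a diene with a heterodienophile.

One swap between the two drawings: the fluoro member has a fluorine atom on C5 of the diene, and the methyl member has a methyl group on that atom. Everything else is identical. Diene in both: a four-carbon chain with double bonds at C5-C1 and C2-C7, joined through the single bond C7-C5. Partner in both: a thiophene, the five-membered sulfur ring, carrying an aldehyde group on the ring carbon next to sulfur; C3 is the aldehyde carbon, O8 its oxygen.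

Two bonds form, C2-C3 and C1-O8. No connection between atoms is cut outright. C5-C1 drops to a single bond, C2-C7 drops to a single bond, C3-O8 drops to a single bond, and C7-C5 rises to a double bond.

Note on position: the changed group's atom C5 takes no new bond itself. It is directly bonded to C1, which does, and it sits two bonds from C2.

Products: a six-membered ring running O8, C1, C5, C7, C2, C3, with the fluorine or methyl group on the alkene carbon C5 and the thiophene on C3, drawn as a stereocentre.

A barrier means, for both members, the height above the separated molecules; no lower barrier is named where the two lie within 1.0 kcal/mol; the barriers are given in electronic energy, all of them at B3LYP-D3(BJ)/def2-SVP; no structure is optimised anew in the solvent model: the geometries are the gas-phase ones. The members are compared by their exo transition states, and the endo ones are left out.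

In the gas phase one finds a barrier of 26.5 kcal/mol for the fluoro member and of 24.0 kcal/mol for the methyl member; the methyl member's is the lower by 2.5 kcal/mol.

In a conductor-like polarizable continuum model of acetonitrile the barrier is 28.1 kcal/mol for the fluoro member and 25.9 kcal/mol for the methyl member; the methyl member's is the lower by 2.2 kcal/mol.

The fluoro member's barrier moves by +1.6 kcal/mol from the gas phase to the conductor-like model of acetonitrile, the methyl member's by +1.9 kcal/mol; the gap, the methyl member's barrier less the fluoro member's, goes from -2.5 kcal/mol to -2.2 kcal/mol: a move of 0.3 kcal/mol.

Among 501 counted pairs that 513 reactions of the class form, a barrier's move has a median size of 0.9 kcal/mol, a gap's move one of 0.6 kcal/mol, and eight of ten gaps move by no more than 1.3 kcal/mol; among the 350 pairs with a called gap in the gas phase the order is the same in the conductor-like model of acetonitrile for 322, the other way round for none and too close to call for 28; this pair is one of those counted.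

Should a further pair of this class come up, the gap in the gas phase stands for the gap in the conductor-like model of acetonitrile, give or take 1.3 kcal/mol in eight cases of ten; against a gap's 0.6 kcal/mol, a barrier's own median move is 0.9 kcal/mol: more, but not twice as much; these numbers are on the change of medium alone, not on how true the continuum model is.

With 0.3 kcal/mol, the move of this pair's gap lies within the allowance of 1.3 kcal/mol; and the order stands: the lower barrier is the methyl member's in the gas phase and in the conductor-like model of acetonitrile.

How often such an estimate holds was counted on some computed cases of the class; for further cases it may hold less often.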